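How high is the barrier when this iron dihydride meets this aryl ketone? The drawing sets out the step: `CCSC(=S)SC[C:7](c1ccc2c(c1)OCCO2)=[O:8].[FeH2:1]<-1<-2(<-[P:6](C)(CC[NH:9]2CC[P:4]1(C)C)C)<-[C-]#[O+]>>CCSC(=S)SC[C@H:7](c1ccc2c(c1)OCCO2)[O-:8].[FeH+:1]<-1<-2(<-[C-]#[O+])<-[P:4](C)(CC[NH:9]2CC[P:6]1(C)C)C`

The drawing shows a hydride transfer from iron to a carbonyl carbon, which gives an ion pair. In the drawing C7-H1a forms, and Fe1-H1a breaks. The neural network potential OrbMol v2 supplied energies and coordinates. At the start Fe1 carries carbon monoxide and an amine pincer with two dimethylphosphino arms. An arrow in the drawing is a bond whose two electrons come from the ligand. Besides H1a, Fe1 carries the hydride H1b. C7 carries O8, a benzene ring fused to a dioxane ring, and a methylene bonded to a trithiocarbonate group. This is one step of the cycle, from a complex treated as formed. At the start the two molecules form one complex.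

The forecaster was given the drawing, the kind of step, the method and a note on the starting form, and no number. The forecaster read Fe1 as a low-spin ferrous centre whose small, electron-rich phosphino arms made H1a strongly hydridic. It reasoned that H1b, if it lay opposite H1a, would weaken Fe1-H1a and ease the transfer, while the carbon monoxide drew off some electron density and tempered that push. It judged C7 a fair acceptor: the ring oxygens donated a little, the sulfur-bearing methylene withdrew in compensation, and the methyl groups on phosphorus left the approach open. H9 was the key feature in its view, a proton that would hydrogen-bond to O8 as charge built there and would stabilise both the saddle point and the product. The product remained a separated-charge pair, yet a tight one, a five-coordinate iron cation held against an alkoxide, and the forecaster took the step to be moderately uphill. With no ligand to lose and a start that looked pre-organised, it settled on a modest barrier and a somewhat late saddle point with a stretched Fe1-H1a bond.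

OrbMol v2 was fitted to ωB97M-V/def2-TZVPD; a small network trained at that level on like steps corrected the electronic energies. All three points were computed with paired spins, as a singlet. Energies are gas-phase electronic energy, counted from the first minimum. The path passes over a saddle point 5.5 kcal/mol above the start. One arrangement and conformer of the partners was followed, and a lower one may exist. On the barrier the forecaster named 10.0 kcal/mol, which is 4.5 kcal/mol too high. The end lies 1.8 kcal/mol above the start. The forecast of 5.0 kcal/mol for end minus start proved 3.2 kcal/mol too high. The profile also holds a barrier of 3.7 kcal/mol for the way back. Zero-point energy is left out of the electronic energies, and a hydrogen moves in this step.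

C7-H1a is 1.63 Å at the saddle point. The guess of 1.65 Å for C7-H1a at the saddle turned out 0.02 Å too long. Fe1-H1a is 1.66 Å at the saddle point. The forecast of 1.66 Å for Fe1-H1a at the transition state met the computed value. O8-C7 is 1.25 Å in the transition structure. O8···H9 is 1.83 Å at the saddle point. N9-H9 is 1.03 Å in the transition structure. Fe1-H1b is 1.54 Å at the transition state. Fe1-P4 stands at 2.18 Å at the transition state. Fe1-P6 measures 2.19 Å at the saddle point. No bond lengths are given for the start and the end, as too few were checked. The drawing omits it, but at the end H1a is still held by Fe1 as well. H9 stays on N9, and at the end it holds O8 in an ion pair, and its own move was not followed.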